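Study notes on one step, structures before any figure: `C1CC1/[CH:6]=[CH:2]/[CH:8]=[CH2:1].CO/[CH:3]=[CH:4]/C#N>>CO[C@@H:3]1[C@H:6](C2CC2)[CH:2]=[CH:8][CH2:1][C@H:4]1C#N`. Seeing them, the forecaster thought the two molecules would be electronically mismatched. The step drawn here, read from left to right, is a Diels-Alder reaction. Partner A is `[CH2:1]=[CH:8]/[CH:2]=[CH:6]/C1CC1`, which bears C1, C2, C6 and C8, and partner B is `CO/[CH:3]=[CH:4]/C#N`, which bears C3 and C4.

Reading the drawing: C1 is a bare methylene end and C6 carries the cyclopropyl group. C3 carries the methoxy group and C4 the cyano group. C1-C4 and C6-C3 form. C8-C2 rises to a double bond, while C1-C8, C2-C6 and C4-C3 each drop to a single bond. The product holds a six-membered ring with C8-C2 as its one ring double bond.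

Now the forecaster's line of thought, kept apart from anything computed. The forecaster reasoned that the cyclopropyl group should act as a weak donor, which would make C1 the most nucleophilic end of partner A. It reasoned that the methoxy and cyano groups should between them make C3 the electrophilic carbon of partner B and C4 the electron-rich one. Joining C1 to C4 and C6 to C3 would leave those best sites unpaired, and that should weaken the charge-transfer stabilization of the transition state. The forecaster expected this mismatch to push the barrier up. The push-pull deactivation of partner B should add to it, and the cost of holding partner A in its reactive cisoid shape should add as well. The forecaster judged that the electronic bias should be weak, which would give a fairly synchronous transition state. The forecaster reasoned that C6-C3 should be the longer of the two forming bonds because it joins two substituted carbons. C1-C4 would join the bare methylene to the cyano-bearing carbon, and it should be the shorter. The forecaster concluded that the transition state should be central, with both forming bonds still long.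

On to the calculation, taking the shape of the path as the starting point. The path has a single stage.

How long are the two forming bonds at the transition state? Start with the methylene end. The optimised structure has a C1-C4 distance of 2.24 Å at the transition state, and the forecast of 2.20 Å for C1-C4 turned out 0.04 Å too short, which counts as a hit. The methoxy end comes in with a C6-C3 distance of 2.14 Å. The forecast of 2.35 Å for C6-C3 turned out 0.21 Å too long. Side by side, C6-C3 at the transition state, 2.14 Å, is shorter than C1-C4, 2.24 Å. Ring closure ends with a C1-C4 distance of 1.55 Å at the product end of the path and a C6-C3 distance of 1.55 Å.

Next, how far the bonding has moved. The charges are IAO charges and the bond orders are of Wiberg's kind, in the IAO basis, at B3LYP-D3(BJ)/def2-SVP. The two forming bonds show C1-C4 with a bond order of 0.38 at the transition state and C6-C3 with a bond order of 0.41. Along the chain of partner A the same structure has C8-C2 with a bond order of 1.43, C1-C8 with a bond order of 1.47 and C2-C6 with a bond order of 1.39. Partner B contributes C4-C3 with a bond order of 1.31. Measured against the whole path, C1-C4 stands at 39% of its change in bond order, and C6-C3 stands at 43% of its change in bond order. On average the two forming bonds stand at 41% of their change in bond order, and the calculation assigns a synchronicity of 0.95 at the transition state. The blind forecast that the transition state would be central holds: the transition state is central.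

How much charge crosses between the two? Partner A has given up 0.07 e of charge at the transition state, and partner B has taken up 0.07 e of charge at the transition state. Atom by atom, C3 starts with 0.14 e on C3 at the reactant end of the path and then stands at 0.10 e on C3 at the transition state. C4 starts with -0.30 e on C4 at the reactant end of the path and then stands at -0.25 e on C4 at the transition state.

Now the energies, and the convention goes down here once. Unless something else is named, an energy here is an electronic energy at ωB97M-V/def2-TZVP on geometries from B3LYP-D3(BJ)/def2-SVP in the gas phase and a barrier is counted from the separated molecules. Getting the two molecules into shape has its price: the electronic distortion energy of partner B at B3LYP-D3(BJ)/def2-SVP in the gas phase, 15.6 kcal/mol, is smaller than that of partner A, 24.7 kcal/mol. Against that stands an electronic interaction energy of -19.5 kcal/mol between the two distorted partners at the transition state at B3LYP-D3(BJ)/def2-SVP in the gas phase. Over the whole step the calculation has a -39.1 kcal/mol reaction energy at ωB97M-V/def2-TZVP//B3LYP-D3(BJ)/def2-SVP in the gas phase, in electronic energy, between the separate, relaxed molecules of the two sides.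

Two continuum checks go in the notes as well. Going from the gas phase to the SMD (solvation model based on density) continuum model of acetonitrile at B3LYP-D3(BJ)/def2-SVP, in electronic energy, raises the barrier, counted from the separated molecules, by 2.0 kcal/mol. Going from the gas phase to the SMD (solvation model based on density) continuum model of toluene at B3LYP-D3(BJ)/def2-SVP, in electronic energy, raises the barrier, counted from the separated molecules, by 1.7 kcal/mol.

And how high is the barrier itself, level by level? Keeping the structures of the saddle point and of the minima on both sides as B3LYP-D3(BJ)/def2-SVP gave them, the barrier in electronic energy above the separated molecules in the gas phase is 20.7 kcal/mol at B3LYP-D3(BJ)/def2-SVP, 23.3 kcal/mol at M06-2X/6-311+G(d,p), 25.7 kcal/mol at M06-2X/def2-TZVP, 23.8 kcal/mol at ωB97X-D/def2-SVP and 26.1 kcal/mol at ωB97M-V/def2-TZVP. The blind forecast of 24.0 kcal/mol for the barrier in electronic energy above the separated molecules at ωB97M-V/def2-TZVP//B3LYP-D3(BJ)/def2-SVP in the gas phase turned out 2.1 kcal/mol too low.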